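All four paths join the same two kinds of molecule. One is a chain of carbon, nitrogen and sulfur, `FC(F)(F)[C:8]#[N+:7][S-:1]`, with a trifluoromethyl group on C8 and a formal negative charge on S1. The other is an aldehyde, `CO[C@@H](C)[CH:4]=[O:9]`, with a methoxy-bearing stereocentre beside the carbonyl carbon C4. Each path ends in a five-membered ring of sulfur, nitrogen, oxygen and two carbons. Two new bonds form in each path. The carbonyl bond C4-O9 drops to a single bond, and C8-N7, drawn triple in the chain, stands double in the ring.

Which atoms meet which? Path 4 and path 3 join the partners as in `FC(F)(F)[C:8]#[N+:7][S-:1].CO[C@@H](C)[CH:4]=[O:9]>>CO[C@@H](C)[C@@H:4]1[S:1][N:7]=[C:8](C(F)(F)F)[O:9]1`: C8-O9 forms and S1-C4 forms. Their products, `CO[C@@H](C)[C@H:4]1[O:9][C:8](C(F)(F)F)=[N:7][S:1]1` and `CO[C@@H](C)[C@@H:4]1[O:9][C:8](C(F)(F)F)=[N:7][S:1]1`, are stereoisomers, drawn with opposite configuration at the ring carbon C4.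

Path 1 and path 2 join the atoms the other way round, as in `FC(F)(F)[C:8]#[N+:7][S-:1].CO[C@@H](C)[CH:4]=[O:9]>>CO[C@@H](C)[C@@H:4]1[C:8](C(F)(F)F)=[N:7][S:1][O:9]1`: C8-C4 forms and S1-O9 forms.

For path 2 and for path 1 alike: this way round is one of two ways in which these two partners could add; calculation alone does not settle which way such partners take in an experiment.

Path 1 starts from the aldehyde with its stereocentre drawn the opposite way, `CO[C@H](C)C=O`, and gives `CO[C@H](C)[C@H]1OSN=C1C(F)(F)F`; path 2 gives `CO[C@@H](C)[C@H]1OSN=C1C(F)(F)F`. The two drawings of the aldehyde are mirror images, and either enantiomer can take either path; these paths differ in which diastereomer they give. Two questions stay open: how far have the new bonds come at each transition state, and how high is each barrier?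

Take the bonds. By bond order is meant the Wiberg bond order in the IAO basis, by charge the IAO charge, at B3LYP-D3(BJ)/def2-SVP. The transition state is early in all four paths. Now the pairing that makes C8-O9 and S1-C4. Here the two forming bonds have made 29% of their change in bond order on average at the transition state of path 4, with a synchronicity of 0.89 at the transition state of path 4. Beside it, the two forming bonds have made 29% of their change in bond order on average at the transition state of path 3, with a synchronicity of 0.91 at the transition state of path 3. Now the pairing that makes C8-C4 and S1-O9. Here the two forming bonds have made 37% of their change in bond order on average at the transition state of path 1, with a synchronicity of 0.84 at the transition state of path 1. Beside it, the two forming bonds have made 38% of their change in bond order on average at the transition state of path 2, with a synchronicity of 0.85 at the transition state of path 2.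

Next, the barriers. Read every energy as electronic energy at ωB97M-V/def2-TZVP on geometries from B3LYP-D3(BJ)/def2-SVP in the gas phase unless the sentence names something else, and every barrier as measured from the separated molecules. Across the four ring closures, in rising order of the barrier in electronic energy above the separated molecules at ωB97M-V/def2-TZVP//B3LYP-D3(BJ)/def2-SVP in the gas phase: path 4, 2.0 kcal/mol, and path 3, 2.3 kcal/mol, about the same; path 2, 9.4 kcal/mol, and path 1, 9.7 kcal/mol, about the same.

What of the two stereoisomeric products that share C8-O9 and S1-C4? In the calculation, the barrier in electronic energy above the separated molecules at ωB97M-V/def2-TZVP//B3LYP-D3(BJ)/def2-SVP in the gas phase of path 3 and that of path 4 lie 0.3 kcal/mol apart, which counts as about the same. Path 4 and path 3 lie too close to name a winner.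

And across the two pairings? Here the barrier in electronic energy above the separated molecules at ωB97M-V/def2-TZVP//B3LYP-D3(BJ)/def2-SVP in the gas phase of path 2 lies 7.4 kcal/mol above that of path 4. In the same comparison, the barrier in electronic energy above the separated molecules at ωB97M-V/def2-TZVP//B3LYP-D3(BJ)/def2-SVP in the gas phase of path 1 lies 7.7 kcal/mol above that of path 4. The series as a whole has a range of 7.7 kcal/mol between the lowest and the highest value of the barrier in electronic energy above the separated molecules at ωB97M-V/def2-TZVP//B3LYP-D3(BJ)/def2-SVP in the gas phase in the series.

In what do the four transition states differ? Start with C8, the carbon that bears the trifluoromethyl group. In rising order of the charge on C8 at the transition state: path 1, 0.02 e, and path 2, 0.02 e, about the same; path 3, 0.14 e, and path 4, 0.15 e, about the same. Does the charge on C8 go along with the barrier here?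

Among the four paths, in every pair that differs in both, the lower barrier in electronic energy above the separated molecules at ωB97M-V/def2-TZVP//B3LYP-D3(BJ)/def2-SVP in the gas phase goes with the more positive charge on C8 at the transition state.

Now the charges at the sulfur end. The pairing that makes S1-C4 shows a charge of 0.05 e on S1 at the transition state of path 4 and a charge of 0.03 e on S1 at the transition state of path 3. The pairing that makes S1-O9 shows a charge of 0.29 e on S1 at the transition state of path 1 and a charge of 0.30 e on S1 at the transition state of path 2. Does the charge on S1 go along with the barrier here?

Among the four paths, in every pair that differs in both, the lower barrier in electronic energy above the separated molecules at ωB97M-V/def2-TZVP//B3LYP-D3(BJ)/def2-SVP in the gas phase goes with the less positive charge on S1 at the transition state.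

Now the reaction energies. In rising order of the reaction energy in electronic energy between the separate, relaxed molecules of the two sides at ωB97M-V/def2-TZVP//B3LYP-D3(BJ)/def2-SVP in the gas phase: path 3, -50.7 kcal/mol, and path 4, -50.4 kcal/mol, about the same; path 2, -38.6 kcal/mol, and path 1, -37.9 kcal/mol, about the same. Does the reaction energy go along with the barrier here?

Among the four paths, in every pair that differs in both, the lower barrier in electronic energy above the separated molecules at ωB97M-V/def2-TZVP//B3LYP-D3(BJ)/def2-SVP in the gas phase goes with the lower reaction energy between the separate, relaxed molecules of the two sides.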